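I start with the bonds, and I read them off the step as drawn: `CC(=O)O[C:4]1=[CH:9][CH:5]=[CH:8][C@H:6]1[SiH:2](C)C>>CC(=O)O[C@:4]1([SiH:2](C)C)[CH:9]=[CH:5][CH:8]=[CH:6]1`. Si2-C4 is the new bond, and it forms. Si2-C6 breaks. So the silicon leaves C6 and lands on C4, the ring neighbour that carries the ester oxygen. The drawn ring has five members. That makes one bond formed and one broken, and the double bonds still have to move. C6-C8 rises to a double bond. C9-C5 rises to a double bond. C4-C9 drops to a single bond. C5-C8 drops to a single bond. C4 ends up holding both the silicon and the ester oxygen, and C6 keeps its hydrogen alone. As drawn, from left to right, this step is a [1,5]-sigmatropic shift of a silyl group around a cyclopentadiene ring.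

Now the open questions. How high is the saddle point? One saddle point can carry several numbers, all correct, so which number do I mean when I say the barrier? How far does that number move from one kind of energy to the next? Where does the step end? I take them in order.

I need my terms settled before any energy. The level is ωB97M-V/def2-TZVP//B3LYP-D3(BJ)/def2-SVP in the gas phase and the energies are given in electronic energy, unless something else is named; a barrier is counted from the reactant at its lowest located minimum. The climb to the saddle point comes out as a barrier in electronic energy above the reactant at its lowest located minimum at ωB97M-V/def2-TZVP//B3LYP-D3(BJ)/def2-SVP in the gas phase that comes to 14.8 kcal/mol. That is my starting number, and I commit to it.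

I go one kind further. The calculation then has a barrier in electronic energy with zero-point energy above the reactant at its lowest located minimum at ωB97M-V/def2-TZVP//B3LYP-D3(BJ)/def2-SVP in the gas phase that comes to 14.8 kcal/mol. Going from electronic energy to electronic energy with zero-point energy at B3LYP-D3(BJ)/def2-SVP in the gas phase moves the barrier, counted from the reactant at its lowest located minimum, by 0.0 kcal/mol, which counts as about the same.

I move on to the next kind. Here I write down a barrier in enthalpy above the reactant at its lowest located minimum at ωB97M-V/def2-TZVP//B3LYP-D3(BJ)/def2-SVP in the gas phase that comes to 14.2 kcal/mol. Going from electronic energy to enthalpy at B3LYP-D3(BJ)/def2-SVP in the gas phase moves the barrier, counted from the reactant at its lowest located minimum, by 0.6 kcal/mol, which counts as about the same.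

One more kind follows. I note a barrier in free energy (harmonic, 1 atm) above the reactant at its lowest located minimum at ωB97M-V/def2-TZVP//B3LYP-D3(BJ)/def2-SVP in the gas phase that comes to 16.7 kcal/mol. Going from electronic energy to free energy (harmonic, 1 atm) at B3LYP-D3(BJ)/def2-SVP in the gas phase raises the barrier, counted from the reactant at its lowest located minimum, by 1.9 kcal/mol.

The low modes are the next thing to treat. The treatment after Grimme gives each vibration an entropy between that of a harmonic oscillator and that of a free rotor, closer to the rotor the softer the vibration, while zero-point energy and enthalpy stay harmonic. With it I get a barrier in free energy (low modes after Grimme, 1 atm) above the reactant at its lowest located minimum at ωB97M-V/def2-TZVP//B3LYP-D3(BJ)/def2-SVP in the gas phase that comes to 15.8 kcal/mol.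

The standard state is the last thing I change. I now have a barrier in free energy (harmonic, 1 M) above the reactant at its lowest located minimum at ωB97M-V/def2-TZVP//B3LYP-D3(BJ)/def2-SVP in the gas phase that comes to 16.7 kcal/mol. Beside it I place a barrier in free energy (low modes after Grimme, 1 M) above the reactant at its lowest located minimum at ωB97M-V/def2-TZVP//B3LYP-D3(BJ)/def2-SVP in the gas phase that comes to 15.8 kcal/mol.

That leaves the end of the step. The path ends with a reaction energy in electronic energy between the minima at the two ends of the path at ωB97M-V/def2-TZVP//B3LYP-D3(BJ)/def2-SVP in the gas phase that comes to 6.7 kcal/mol. I also note a reaction energy in electronic energy between the minima at the two ends of the path at B3LYP-D3(BJ)/def2-SVP in the gas phase that comes to 8.0 kcal/mol.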